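The question is how high the barrier of the step `c1cc([CH:5]=[CH2:4])co1.C[C:3](=[O:1])[O:8][OH:6]>>c1cc([C@H:5]2[CH2:4][O:6]2)co1.C[C:3]([OH:1])=[O:8]` is, and by how much that figure varies for one and the same saddle point.

Start with the groups around the reacting atoms. In `[CH2:4]=[CH:5]c1ccoc1` the carbon C5 is the vinyl carbon attached to the furan ring and carries one hydrogen, and C4 is the terminal methylene end of the same double bond. The furan ring is five-membered, with one ring oxygen, and its bonds are the same on both sides of the arrow. In `C[C:3](=[O:1])[O:8][OH:6]` the carbon C3 carries a methyl group, the carbonyl oxygen O1 and the oxygen O8. O8 is bonded to O6, and O6 carries the hydrogen H6, so the chain runs from C3 through O8 and O6 to H6, with the peroxide link between O8 and O6.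

Comparing the two sides of the arrow gives the bond changes. O6 is the atom that crosses from one partner to the other, and it ends up on both vinyl carbons. C4-O6 forms and C5-O6 forms. C4-C5 drops to a single bond. `c1cc([C@H:5]2[CH2:4][O:6]2)co1` therefore carries a three-membered ring of two carbons and one oxygen in place of the vinyl group. C5 is now a stereocentre, bonded to the furan ring, a hydrogen, C4 and O6. O6 keeps neither of its old neighbours: O6-O8 breaks and O6-H6 breaks. H6 stays with the acid fragment: H6-O1 forms. C3-O1 drops to a single bond and O8-C3 rises to a double bond. In `C[C:3](=[O:8])[OH:1]` O8 is thus the carbonyl oxygen and O1 the hydroxyl oxygen, so the two oxygens on C3 have swapped roles. All of these changes belong to one reaction step with one saddle point.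

No structure was relaxed in a solvent: each number there rests on single points at the gas-phase geometries and is set against the gas phase; energies are electronic, at B3LYP-D3(BJ)/def2-SVP, the barrier counted from the complex of the two partners; 0.5 kcal/mol or less counts as about the same. For this oxygen transfer the calculation arrives at a barrier of 19.8 kcal/mol in the gas phase. Acetonitrile lowers the barrier by 3.4 kcal/mol in the conductor-like model and lowers it by 2.4 kcal/mol in SMD. Toluene lowers the barrier by 1.8 kcal/mol in the conductor-like model and lowers it by 1.2 kcal/mol in SMD. Of the two solvents in the conductor-like model, acetonitrile gives the lower barrier, by 1.6 kcal/mol. By charge is meant the IAO charge. The named atoms are C3, C4, C5, O1, O6, O8 and H6 as drawn: at them C4-O6, C5-O6 and H6-O1 form, O6-H6 and O6-O8 break, C4-C5 and C3-O1 drop to single bonds, and O8-C3 rises to a double bond. The named atoms bear 0.11 e more charge, whatever its sign, at the transition state than at the reactant end of the path. Take 100 steps computed alike whose named atoms bear over 0.10 e more charge, signs aside, at the transition state: acetonitrile in the conductor-like model lowers the barrier in 64 of them, leaves it about the same in 20 and raises it in 16; this step is among the 64 with the lower barrier; in SMD acetonitrile lowers this step's barrier.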